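Three bonds are at stake in `CO[Si:6]OC.Clc1ccc([SiH3:1])cc1>>CO[SiH:6](OC)[SiH2:1]c1ccc(Cl)cc1`: Si6-Si1 forms, Si6-H1 forms and Si1-H1 breaks. As drawn, from left to right, this step is an insertion of a silylene into the Si-H bond of a hydrosilane. Partner A is `CO[Si:6]OC`, which bears Si6, and partner B is `[SiH3:1]c1ccc(Cl)cc1`, which bears Si1 and H1. Si6 carries two methoxy groups and no hydrogen. Si1 carries three hydrogens, H1 among them, and a benzene ring with chlorine para to the silicon. H1 ends on Si6, while the other two hydrogens and the ring stay on Si1. As drawn, every bond to oxygen, to chlorine and to the ring carbons is the same on both sides.

Several questions are open. How far has each of the three bonds come at the saddle point? Where does H1 stand between the two silicon atoms? Is there an intermediate on the way, or a single passage from one end to the other? Which way does charge move between the partners? And how high is the barrier?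

The optimised saddle point, which has a single imaginary frequency of 423i cm-1, shows lengths of 2.42 Å for Si6-Si1 and 1.90 Å for Si6-H1 and 1.68 Å for Si1-H1 at the transition state. For H1, the two ends of the path give the scale, with an Si1-H1 distance of 1.49 Å at the reactant end of the path and an Si6-H1 distance of 1.49 Å at the product end of the path. Si1-H1 at the transition state, 1.68 Å, is shorter than Si6-H1, 1.90 Å.

To follow the bonds themselves, one convention is needed: charges are IAO charges and bond orders are Wiberg bond orders in the IAO basis, at B3LYP-D3(BJ)/def2-SVP. The saddle point has a bond order of 0.66 for Si6-Si1 at the transition state, a bond order of 0.42 for Si6-H1 and a bond order of 0.43 for Si1-H1. Si6-Si1 stands at 72% of its change in bond order, while Si6-H1 stands at 47% of its change in bond order and Si1-H1 stands at 56% of its change in bond order. Si6-Si1 is further along than Si6-H1 at the transition state, and at the transition state, Si6-Si1 is further along than Si1-H1. This is a central transition state: on average the three forming and breaking bonds stand at 58% of their change in bond order at the transition state. As for the passage between the two ends, along the path the bonds change in one stage.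

The direction of charge flow comes next. Partner A shows 0.73 e on Si6 at the reactant end of the path and 0.86 e on Si6 at the transition state. Between the partners, partner A has given up 0.11 e of charge at the transition state, and partner B has taken up 0.11 e of charge at the transition state.

What remains is the height of this saddle point. Unless the sentence names something else, read every energy as electronic energy at PBE0-D3(BJ)/def2-TZVP on geometries from B3LYP-D3(BJ)/def2-SVP in the gas phase and every barrier as measured from the complex of the two partners. How much does the height depend on the method? One set of structures, the saddle point and the minima on both sides as optimised at B3LYP-D3(BJ)/def2-SVP, gives a barrier in electronic energy above the complex of the two partners in the gas phase of 32.6 kcal/mol at B3LYP-D3(BJ)/def2-SVP, 29.2 kcal/mol at B3LYP-D3(BJ)/def2-TZVP, 32.6 kcal/mol at M06-2X/6-311+G(d,p), 31.3 kcal/mol at ωB97X-D/6-311+G(d,p) and 22.9 kcal/mol at PBE0-D3(BJ)/def2-TZVP. And what does a change of medium do? Going from the gas phase to the SMD (solvation model based on density) continuum model of acetonitrile at B3LYP-D3(BJ)/def2-SVP, in electronic energy, moves the barrier, counted from the complex of the two partners, by 0.2 kcal/mol: the two values count as about the same. Past the saddle point, the step ends with a -28.6 kcal/mol reaction energy between the minima at the two ends of the path, in electronic energy at PBE0-D3(BJ)/def2-TZVP//B3LYP-D3(BJ)/def2-SVP in the gas phase.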